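In `c12c(S(=O)(=O)c3c(nc4sccn34)Cl)cn(c1ccc[n:7]2)CCN.C=C[CH2:2][Br:1]>>c1ccc2c(c(S(=O)(=O)c3c(Cl)nc4n3ccs4)cn2CCN)[n+:7]1[CH2:2]C=C.[Br-:1]` two bonds change: N7-C2 forms and C2-Br1 breaks. The change drawn is a halide displacement at carbon by the ring nitrogen of a pyridine-type heteroarene. N7 is the ring nitrogen of the fused pyridine ring of the substrate, and C2 is the methylene carbon of the allyl bromide, which bears Br1. In the drawn product N7 carries a formal positive charge and the allyl group, and Br1 stands apart as bromide. The sulfonyl group, the chlorine-bearing fused ring system and the aminoethyl chain appear unchanged on both sides. How high is the saddle point between these two sides, and is there one answer to that question? Which kind of energy is meant, and from which zero is the count made? Throughout, the zero is the separate molecules, with gas-phase electronic energy, unless noted. OrbMol v2 (a neural network potential) yielded both geometries and energies. For this step the calculation arrives at a barrier of 23.1 kcal/mol above the separate molecules, in electronic energy. Take the kind of energy. In the treatment after Grimme, each vibration's entropy lies between that of a harmonic oscillator and that of a free rotor, closer to the rotor the softer the vibration, while zero-point energy and enthalpy stay harmonic. The barrier from the separated molecules grows by 15.4 kcal/mol as free energy (low modes treated after Grimme, 1 atm and 298 K) is used instead of electronic energy. The same saddle point carries a barrier of 38.5 kcal/mol above the separate molecules, in free energy. And the zero of the count? Two partners can be taken as separated molecules or as the assembly that they form: does the choice alter the number? From the two partners' complex the electronic barrier is 8.2 kcal/mol higher than from the separated molecules. On the second count this step has a barrier of 31.3 kcal/mol above the complex of the two partners, in electronic energy. The free-energy entry on that count is a barrier of 32.7 kcal/mol above the complex of both partners, in free energy. The barrier belongs to one starting conformer. The potential mimics ωB97M-V with def2-TZVPD.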